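Which groups sit on the reacting atoms? In `COc1ccc([C:1]#[N+:2][S-:4])cc1`, C1 carries a 4-methoxyphenyl group and is joined to N2, which is joined to S4. In `CC(C)(C)C#[N+][S-]`, the same atom carries a tert-butyl group. The partner in both members is `C[C:6]1=[CH:5]C1`, a three-membered ring whose double bond joins C6, bearing a methyl group, to C5, bearing one hydrogen.

Which bonds change? For the 4-methoxyphenyl member the reaction as drawn is `COc1ccc([C:1]#[N+:2][S-:4])cc1.C[C:6]1=[CH:5]C1>>COc1ccc([C:1]2=[N:2][S:4][C@@H:5]3C[C@:6]23C)cc1`. C1-C6 forms, S4-C5 forms, C1-N2 drops from a triple to a double bond, and C6-C5 drops to a single bond. The group that varies therefore stands directly on an atom of a new bond, and the rest of both reactions is identical.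

What should that one change do? The forecaster reasoned that the aryl ring would conjugate with the C1-N2-S4 unit and raise its filled frontier orbital. It expected the tert-butyl group to offer no such conjugation. The tert-butyl group should also stand in the way as C1 approaches C6 and its methyl group. Both effects should point the same way. The forecaster concluded that the 4-methoxyphenyl member would have the lower barrier. The forecaster judged that a group one atom removed from the forming bond would open a gap of limited size.

Energies are given in electronic energy at ωB97M-V/def2-TZVP//B3LYP-D3(BJ)/def2-SVP in the gas phase, unless something else is named, and a barrier is counted from the separated molecules. On the order of the two members, the blind forecast that the 4-methoxyphenyl member would have the lower barrier holds: the barrier in electronic energy above the separated molecules at ωB97M-V/def2-TZVP//B3LYP-D3(BJ)/def2-SVP in the gas phase for the tert-butyl member, 8.4 kcal/mol, is higher than that for the 4-methoxyphenyl member, 7.2 kcal/mol. In the calculation, the barrier in electronic energy above the separated molecules at ωB97M-V/def2-TZVP//B3LYP-D3(BJ)/def2-SVP in the gas phase of the 4-methoxyphenyl member lies 1.2 kcal/mol below that of the tert-butyl member. As for the size of the gap, the blind forecast of 2.5 kcal/mol for the gap by which the 4-methoxyphenyl member would lie below the other, both barriers taken in electronic energy above the separated molecules at ωB97M-V/def2-TZVP//B3LYP-D3(BJ)/def2-SVP in the gas phase, came out 1.3 kcal/mol too large, which counts as a hit.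

What do the two transition states look like? Charges are IAO charges and bond orders are Wiberg bond orders in the IAO basis, at B3LYP-D3(BJ)/def2-SVP. The transition state is early in both members. The bond to ask about next is C1-C6, at the atom that carries the group, and then S4-C5, at the other end of the unit. At the transition state of the tert-butyl member, S4-C5 and C1-C6 are about equally far along. Likewise, S4-C5 and C1-C6 are about equally far along at the transition state of the 4-methoxyphenyl member. Set side by side, the two members are about the same in the share of its change in bond order that C1-C6 has made, the share of its change in bond order that S4-C5 has made, the charge on C1, the charge on S4, the charge on C6 and the charge on C5, all at the transition state.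

Where does the step end? The product of the 4-methoxyphenyl member is `COc1ccc(C2=NS[C@@H]3C[C@]23C)cc1`, with a five-membered ring fused to a three-membered ring. The reaction energy in electronic energy between the separate, relaxed molecules of the two sides at ωB97M-V/def2-TZVP//B3LYP-D3(BJ)/def2-SVP in the gas phase for the 4-methoxyphenyl member, -75.0 kcal/mol, is lower than that for the tert-butyl member, -73.2 kcal/mol. Finally, the barrier in electronic energy above the separated molecules at B3LYP-D3(BJ)/def2-SVP in the gas phase for the tert-butyl member, 3.7 kcal/mol, and that for the 4-methoxyphenyl member, 3.3 kcal/mol, are about the same.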